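Read the groups off the drawing first: `c1c(cccc1CN(C[C:7]#[CH:8])C)Cc1nnn(c1)C.c1c(F)ccc(C[N:5]=[N+:2]=[N-:1])c1>>c1c(F)ccc(c1)C[n:5]1[n:2][n:1][c:7](CN(C)Cc2cc(ccc2)Cc2nnn(C)c2)[cH:8]1`. The alkyne end of the substrate is C8, which bears a single hydrogen. Its neighbour C7 bears a methylene group that links it to a tertiary amine nitrogen. That nitrogen also carries a methyl group and a benzyl arm, and the arm holds a methylated triazole ring through another methylene. On the azide side, N5 bears the methylene of the fluorobenzyl group, N2 is the central nitrogen and N1 is the terminal one.

In kind, the step is a cycloaddition of an azide to a terminal alkyne that gives the 1,4-triazole. Two bonds form, C8-N5 and C7-N1, and the new ring holds C7, C8, N5, N2 and N1.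

The forecaster saw the drawings, the bonds that change, the method and what was asked, and no number. The forecaster reasoned that neither partner was activated. The main cost should lie in bending the azide and the alkyne. The large partners should gain some attraction at the saddle point, with their rings packing against the fluorobenzyl group. That attraction should lower the barrier against that of a small model system. The forecaster expected C8-N5 to be the shorter forming bond, since it judged N5 the more electron-rich azide nitrogen and saw only hydrogen on C8. C7-N1, at the substituted carbon, should be the longer one. The source of the energies and coordinates is OrbMol v2 (a neural network potential). The potential was fitted to ωB97M-V/def2-TZVPD. Energies and geometries both include a correction from a small network taught on like steps at the potential's target DFT level.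

Now the saddle point itself. Its optimised structure shows C8-N5 at 2.17 Å and C7-N1 at 2.08 Å in the transition state. The forecast of 2.06 Å for C8-N5 ended up 0.11 Å too short. The forecast of 2.22 Å for C7-N1 lay 0.14 Å too long.

GFN2-xTB yielded charges and Wiberg bond orders. The two new bonds carry a C8-N5 bond order of 0.24 in the transition structure and a C7-N1 bond order of 0.29. The old bonds of the partners come next, with a C8-C7 bond order of 2.57, an N5-N2 bond order of 1.48 and an N2-N1 bond order of 2.03.

Which partner gives electrons? The substrate has given up electron density at the saddle point, and the fluorobenzyl azide has taken up electron density at the transition state.

How high is the climb? Energies are gas-phase electronic energy, counted from the separate molecules. For this pair the computation shows an activation barrier of 16.2 kcal/mol. The blind forecast of 16.0 kcal/mol for the barrier turned out 0.2 kcal/mol too low. The barrier comes from a single starting conformer.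

Where does the step finish? The triazole product comes with an energy change of -81.5 kcal/mol between the separate, relaxed molecules of both sides.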